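What sits on the reacting atoms? In the reactant `C[O:3][CH:4](C)[CH:9]=[C:2](C)C` the methoxy oxygen O3 is bonded to C4, a carbon that also bears one methyl group and one hydrogen. C4 is bonded to C9, and C9 is doubly bonded to C2, which bears two methyl groups. In the product `C[O:3][C:2](C)(C)/[CH:9]=[CH:4]/C` the oxygen sits on C2, and the double bond lies between C9 and C4.

Which bonds have to change? C2-O3 forms and C4-O3 breaks. Within the three-carbon unit, C2-C9 drops to a single bond and C4-C9 rises to a double bond. The reacting atoms O3, C4, C9 and C2 make a ring of four atoms at the saddle point.

What would one expect from the structures alone? The forecaster pictured the oxygen held against a positively charged three-carbon unit. It reasoned that C2 with its two methyl groups should carry positive charge well, so that the oxygen would not need to come close to C2. The forecaster concluded that stretching of the old bond to C4 should make up the main part of the change at the saddle point, and that the new contact to C2 would be the longer of the two. The forecaster thought such a polarised arrangement should be costly, since the two sides were expected to differ little in stability and to give little help.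

How long are the two bonds to oxygen at the saddle point? The calculation gives this geometry: C4-O3 at the transition state, 2.27 Å, is shorter than C2-O3, 2.32 Å. On the forming bond, the blind forecast of 2.30 Å for C2-O3 at the transition state was 0.02 Å too short, which counts as a hit. On the breaking bond, the forecast of 2.15 Å for C4-O3 was 0.12 Å too short, which counts as a hit.

How far has each bond changed? A word on the measure comes beforehand: the bond orders are of Wiberg's kind, in the IAO basis and the charges are IAO charges, at B3LYP-D3(BJ)/def2-SVP on the data set's geometries. By that measure C2-O3 stands at 31% of its change in bond order at the transition state, and C4-O3 stands at 65% of its change in bond order. On the two changing bonds: the blind forecast that C4-O3 would be further along than C2-O3 at the transition state holds: at the transition state, C4-O3 is further along than C2-O3. The calculation also finds that on average the two forming and breaking bonds stand at 48% of their change in bond order at the transition state, and the transition state is central.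

What has become of the carbon unit? The calculation gives C2-C9 with a bond order of 1.42 at the transition state and C4-C9 with a bond order of 1.46.

Where does the charge sit? The calculation puts -0.59 e on O3, 0.19 e on C2 and 0.04 e on C4.

How high is the barrier? For the energies, the level is B3LYP-D3/TZVP in the gas phase and the energies are given in electronic energy, unless something else is named; a barrier is counted from the reactant as the data set optimised it on its own. Bond orders and charges are ours, at B3LYP-D3(BJ)/def2-SVP on the geometries of the RGD1 data set; the energies are that set's own, at B3LYP-D3/TZVP; the set assigned the saddle point to this reaction with a trained classifier, and it reports no path followed from it at a DFT level. The calculation gives a barrier in electronic energy at B3LYP-D3/TZVP in the gas phase (above the reactant as the data set optimised it on its own) that comes to 56.5 kcal/mol. On the height of the barrier: the blind forecast of 41.0 kcal/mol for the barrier in electronic energy at B3LYP-D3/TZVP in the gas phase (above the reactant as the data set optimised it on its own) was 15.5 kcal/mol too low.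

How do the two sides compare? The calculation gives a 1.1 kcal/mol reaction energy in electronic energy at B3LYP-D3/TZVP in the gas phase (between the molecules of the two sides, each as the data set optimised it on its own). For the way back the calculation gives a 55.4 kcal/mol reverse barrier in electronic energy at B3LYP-D3/TZVP in the gas phase (above the product as the data set optimised it on its own).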